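Look at the board with me: `C[C:6](=[O:5])[O:3][CH2:9][C@H:1](C)c1ccc([N+](=O)[O-])cc1>>C[C:6]([OH:5])=[O:3].C[C:1](c1ccc([N+](=O)[O-])cc1)=[CH2:9]`.

The forecaster pictured C6, O5, H1, C1, C9 and O3 as a single ring around the moving hydrogen. The step drawn here, read from left to right, is an ester pyrolysis (syn elimination of an acid from a carboxylic or carbonic ester).

Now read the drawing for yourself. What is bonded to what? C9 is the methylene carbon that holds the ester oxygen O3. C1 is bonded to C9 and carries H1, a methyl group and the nitrophenyl ring. O5 is the carbonyl oxygen on C6. Across the arrow, H1-O5 forms, while H1-C1 and C9-O3 break. C1-C9 rises to a double bond, O3-C6 rises to a double bond, and C6-O5 drops to a single bond.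

How high should this climb be? The new double bond should be conjugated with the aryl ring, and that should steady the transition state. The forecaster thought that the nitro group would make H1 a little more acidic and so help the transfer to O5. The forecaster argued that the same group would mildly oppose any positive character on the carbons of the new alkene. On balance the barrier should sit somewhat below that of a simple alkyl acetate.

And the shape of the transition state? The forecaster assumed that C9-O3 would be stretched a good way. H1-C1 should be moderately elongated. The forecaster reasoned that the heavy-atom bond would run ahead of the hydrogen transfer. The forecaster concluded that the changes would be roughly midway in different coordinates, so the transition state should be central rather than early or late.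

So you have the forecast on the board, and now you turn to the calculation. How high is the climb? For the rest of this hour, what follows is electronic energy at M06-2X/def2-TZVP on geometries from B3LYP-D3(BJ)/def2-SVP in the gas phase, with each barrier counted from the minimum at the reactant end of the path, wherever nothing else is named. The step has to pass a barrier that comes to 50.8 kcal/mol above the minimum at the reactant end of the path, in electronic energy at M06-2X/def2-TZVP//B3LYP-D3(BJ)/def2-SVP in the gas phase. The blind forecast of 43.0 kcal/mol for the barrier in electronic energy above the minimum at the reactant end of the path at M06-2X/def2-TZVP//B3LYP-D3(BJ)/def2-SVP in the gas phase came out 7.8 kcal/mol too low.

And the two ends of the path? Across the arrow the calculation places a reaction energy of 9.1 kcal/mol between the minima at the two ends of the path, in electronic energy at M06-2X/def2-TZVP//B3LYP-D3(BJ)/def2-SVP in the gas phase.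

Now go to the saddle point itself and take out your ruler. Begin with the carbon-hydrogen bond that breaks. You set out from an H1-C1 distance of 1.10 Å at the reactant end of the path and you reach an H1-C1 distance of 1.40 Å at the transition state. The forecast of 1.38 Å for H1-C1 came out 0.02 Å too short, which counts as a hit.

Next comes the carbon-oxygen bond that breaks, with a C9-O3 distance of 1.43 Å at the reactant end of the path and a C9-O3 distance of 1.83 Å at the transition state. The forecast of 2.05 Å for C9-O3 came out 0.22 Å too long.

What about the bond that forms? The transition state has an H1-O5 distance of 1.22 Å, and the path closes at an H1-O5 distance of 0.98 Å at the product end of the path. One angle completes the geometry: the optimised structure has an angle H1-C1-C9-O3 of -13° at the transition state.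

Distances are one ruler and bond orders are another. For the second ruler, bond orders are Wiberg bond orders in the IAO basis and charges are IAO charges, at B3LYP-D3(BJ)/def2-SVP. The transition state holds an H1-O5 bond order of 0.44 at the transition state, an H1-C1 bond order of 0.37 and a C9-O3 bond order of 0.50. The bond order of H1-C1 at the transition state, 0.37, is smaller than that of C9-O3, 0.50. Around the rest of the ring you find a C1-C9 bond order of 1.25 at the transition state, an O3-C6 bond order of 1.43 and a C6-O5 bond order of 1.42.

What happens between the two ends? Along the path the bonds change in one stage, and along the path H1-C1 and C9-O3 change together. You can also pair the hydrogen's two bonds: along the path H1-C1 and H1-O5 change together.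

How far has each bond come? H1-O5 has covered 56% of the way to its product bond order at the transition state, and H1-C1 has covered 62% of the way to its product bond order. C9-O3 has covered 46% of the way to its product bond order. By this measure, the forecaster's guess that the heavy-atom bond would run ahead of the hydrogen transfer does not hold.

Where does that leave the saddle point? The three forming and breaking bonds have made 54% of their change in bond order on average, with a synchronicity of 0.92 at the transition state. The blind forecast that the transition state would be central holds: this is a central transition state.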